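What separates a chair from a boat when one and the same ether rearranges through a ring of six atoms? Begin with the molecule in front of you, `C/[CH:3]=[CH:8]/[CH2:6][O:5]/[CH:2]=[CH:4]\C1CC1`. Find the oxygen, O5. It holds two carbons. On one side sits C6, a methylene joined to C8, and C8 carries a double bond to C3, which bears a methyl group. On the other side sits C2, double-bonded to C4, and C4 bears a cyclopropyl group, a ring of three carbons.

What has to happen here? Push the electrons round with your pencil and you arrive at `C/[CH:3]=[CH:8]/[CH2:6][O:5]/[CH:2]=[CH:4]\C1CC1>>C[C@H:3]([CH:8]=[CH2:6])[C@H:4](C1CC1)[CH:2]=[O:5]`. One new bond forms, C4-C3. One bond breaks, O5-C6. The other four bonds of the array change their order. C2-O5 rises to a double bond and C6-C8 rises to a double bond, while C4-C2 drops to a single bond and C8-C3 drops to a single bond. Look at what you now hold: C2 and O5 have become an aldehyde group on C4, and C6 and C8 have become a vinyl group on C3.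

Where, then, is the fork? You will search the bond list for it in vain, as both paths make and break exactly these bonds. The paths differ by name. The reacting atoms C2, C4, C3, C8, C6 and O5 form a ring of six atoms at the transition state, and that ring is a boat on one path and a chair on the other. Now compare what comes out. The boat path gives `[CH2:6]=[CH:8][C@@H:3](C)[C@@H:4]([CH:2]=[O:5])C1CC1` and the chair path gives `[CH2:6]=[CH:8][C@@H:3](C)[C@H:4]([CH:2]=[O:5])C1CC1`. Read the two structures atom by atom and you see that C3 is drawn alike in both, while C4 carries the opposite configuration.

That leaves you with some open questions. How far has each changing bond come at each saddle point? How high is each barrier? And do the two products differ in energy?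

Take the boat path. To speak of progress you need a yardstick: the charges are IAO charges and the bond orders are of Wiberg's kind, in the IAO basis, at B3LYP-D3(BJ)/def2-SVP. Of the bond being made and the bond being broken, which has come further? In the calculation, O5-C6 is further along than C4-C3 at the boat transition state. Now put the same question to the chair path, and the optimised structure answers that O5-C6 is further along than C4-C3 at the chair transition state. And where along the reaction path do these saddle points stand? The transition state is central in both paths.

Now for the energies. Unless something else is named, an energy here is an electronic energy at ωB97M-V/def2-TZVP on geometries from B3LYP-D3(BJ)/def2-SVP in the gas phase, and a barrier is counted from the reactant at its lowest located minimum. How high are the two barriers? Set the two saddle points beside each other, and the calculation tells you that from the chair path to the boat path the barrier in electronic energy above the reactant at its lowest located minimum at ωB97M-V/def2-TZVP//B3LYP-D3(BJ)/def2-SVP in the gas phase goes up by 4.0 kcal/mol, from 32.0 kcal/mol to 36.0 kcal/mol. With both barriers before you, here is the verdict: the chair path is favoured over the boat path, of the paths computed.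

What about the two products at the far end of each path? For these two diastereomers, the reaction energy in electronic energy between the separate, relaxed molecules of the two sides at ωB97M-V/def2-TZVP//B3LYP-D3(BJ)/def2-SVP in the gas phase on the chair path, -15.4 kcal/mol, and that on the boat path, -15.5 kcal/mol, are about the same. And the saddle points themselves, with their bonds and charges? For those, the two paths are about the same in the share of its change in bond order that C4-C3 has made, the share of its change in bond order that O5-C6 has made, the charge on C4, the charge on O5, the charge on C6 and the charge on C3, all at the transition state.

One thing remains for you to weigh: how far does the gap hang on the method? Look at the level on which the structures were optimised, where the barrier in electronic energy above the reactant at its lowest located minimum at B3LYP-D3(BJ)/def2-SVP in the gas phase on the boat path, 29.0 kcal/mol, is higher than that on the chair path, 25.9 kcal/mol.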